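`C[C:6](=[CH2:7])[CH-:4][N+:9](c1ccc(C#N)cc1)=[CH2:8]>>C[C:6]1=[CH:4][N:9](c2ccc(C#N)cc2)[CH2:8][CH2:7]1`

`C[C:6](=[CH2:7])[CH-:4][N+:9](c1cccc(Cl)c1)=[CH2:8]>>C[C:6]1=[CH:4][N:9](c2cccc(Cl)c2)[CH2:8][CH2:7]1`

Taken from left to right as drawn, the one reaction is a 1,5-electrocyclisation of a C-vinyl azomethine ylide and so is the other.

The same five labelled atoms carry the change in both reactions: C7, C6, C4, N9 and C8. On the left-hand side of each stands an open chain with two formal charges: the methylene end C7 is doubly bonded to C6, C6 is singly bonded to C4, C4 bears the negative charge and is attached to N9, and N9 bears the positive charge and a double bond to the methylene end C8. On the right-hand side of each stands a neutral ring compound. Its ring has five members, one of them a nitrogen atom. The new bond is C8-C7, which closes the ring. C6-C7 drops to a single bond, N9-C8 drops to a single bond, and C4-C6 rises to a double bond. The formal charges on C4 and N9 are gone. The one group that is changed is the aryl group, 4-cyanophenyl in the 4-cyanophenyl member and 3-chlorophenyl in the 3-chlorophenyl member. On both sides it is bonded directly to N9, an atom whose bonds change, and on the right-hand side N9 is a member of the new ring. The cyano group stands para and the chlorine atom meta to the aryl carbon bonded to N9, so neither is attached to an atom whose bonds change.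

Which member has the lower, that is the more negative, reaction energy is said only for differences above 1.0 kcal/mol; the same structures, optimised at B3LYP-D3(BJ)/def2-SVP, are used for both kinds of energy, and the harmonic frequencies come from that level; the level B3LYP-D3(BJ)/def2-SVP and the gas phase are common to the four reaction energies; both reaction energies are defined alike: the difference between the reactant and the product, each at its lowest located minimum, with the left-hand side subtracted; the conditions behind a free energy are an ideal gas at 1 atm for each molecule, and 298.15 K.

The 4-cyanophenyl member has a reaction energy of -49.7 kcal/mol in electronic energy, the 3-chlorophenyl member one of -46.9 kcal/mol, so that the 4-cyanophenyl member lies 2.8 kcal/mol lower.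

In free energy, -46.9 kcal/mol is computed as the reaction energy of the 4-cyanophenyl member, -44.8 kcal/mol as that of the 3-chlorophenyl member: the 4-cyanophenyl member is lower in reaction energy by 2.1 kcal/mol.

The difference, the 3-chlorophenyl member's reaction energy less the 4-cyanophenyl member's, is itself a reaction energy: that of a formal exchange, the 3-chlorophenyl member's reaction run forwards and the 4-cyanophenyl member's run backwards.

The shifts from electronic energy to free energy are +2.8 kcal/mol (the 4-cyanophenyl member) and +2.1 kcal/mol (the 3-chlorophenyl member); with its sign, the difference is +2.8 kcal/mol before and +2.1 kcal/mol after the change, 0.7 kcal/mol apart.

The count for this class covers 122 pairs built from 78 reactions: by size, reaction energies shift by 2.7 kcal/mol in the median and differences change by 0.3 kcal/mol; eight in ten differences change by no more than 0.9 kcal/mol; for the 107 pairs that can be ranked in electronic energy, the ranking in free energy is the same in 100, reversed in none and too close to call in 7; that count includes this pair.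

If a further pair from the class is to be judged, carry the difference in electronic energy over unchanged; eight times out of ten the difference in free energy lies within 0.9 kcal/mol of that; the lower member stays the lower in 100 of 107 pairs that can be ranked; the 0.3 kcal/mol of a difference compares with 2.7 kcal/mol for a reaction energy on its own: at least double; the counts compare one setting with the other and give no verdict on the harmonic treatment.

For this pair the rule is off by 0.7 kcal/mol, a miss within the 0.9 kcal/mol that covers eight pairs in ten; the ranking is the same both times: the 4-cyanophenyl member lies lower in electronic energy and in free energy.

How often such an estimate holds was counted on some computed cases of the class; for further cases it may hold less often.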